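The bond to be made in `C[Si:7](C)(C)[C:2](c1ccc(C(F)(F)F)cc1)=[O:4]>>C[Si:7](C)(C)[O:4][C:2]c1ccc(C(F)(F)F)cc1` is Si7-O4, and the bond to be broken is Si7-C2; in the same step C2-O4 drops to a single bond. Si7 travels from C2 to O4, two atoms that are directly bonded to each other in the reactant. The reactant is a neutral ketone-type compound with a carbon-oxygen double bond between C2 and O4. Beside O4, C2 has two neighbours: Si7 and one carbon of a benzene ring. Si7 carries three methyl groups, and this trimethylsilyl group is bonded directly to the carbonyl carbon. The six-membered ring has one other substituent, a trifluoromethyl group, para to C2. In the reactant, O4 carries no atom other than C2 and has no formal charge. The product is a neutral isomer of the reactant, and what is new in it is the silicon-oxygen link: O4 now bears Si7 and C2. C2 is left with two neighbours, O4 and the ring carbon, and with no hydrogen; it is a carbene carbon.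

For this reaction's class there is a card (a summary in numbers, counted over reactions of one class), made from 48 reactions that we computed ourselves; as drawn, each is a 1,2-shift of silicon from carbon to oxygen in an acylsilane; they all start from an acylsilane with three hydrogens or three methyl groups on silicon, or an acetylsilane with two hydrogens and a carbon group on silicon. A barrier counts from the minimum at the reactant end of the path; all energies are electronic, at ωB97M-V/def2-TZVP//B3LYP-D3(BJ)/def2-SVP in the gas phase. With 29.3 kcal/mol as their median, eight of ten of the card's barriers fall between 27.7 kcal/mol and 30.5 kcal/mol. How far the median of the others carries as an estimate, the members show: left out in turn and given it, they are missed by 0.9 kcal/mol on the mean; for 85% of them it lies within two kcal/mol. Left out in its turn, this reaction is given 29.3 kcal/mol. This reaction's calculated barrier is 29.2 kcal/mol. Of the card's barriers eight in ten fill a range, and this one lies inside it. At 0.1 kcal/mol too high, the estimate's miss is smaller than the card's mean error of 0.9 kcal/mol. At the saddle point, eight of ten of the card's reactions show Si7-O4 at 1.81 Å to 1.89 Å; estimate 1.84 Å, calculation 1.88 Å; eight of ten of the card's reactions show Si7-C2 at 2.04 Å to 2.09 Å; estimate 2.06 Å, calculation 2.05 Å.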